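The question is which rival paths lead from `Br/[CH:2]=[CH:5]/[CH:9]=[CH2:1]` and `Fc1cc(F)cc(C[CH:4]=[O:7])c1` to a ring, and what their transition states and barriers look like.

Two new bonds have to form on every path: one joins the carbon C4 of the carbonyl group to an end of the diene, and the other joins the oxygen O7 to the opposite end. No bond is drawn as breaking. C1 and C2 are the two ends of the diene, and C2 carries the bromine. That leaves two ways to pair the atoms. In the meta pairing, C1-C4 and C2-O7 form, as drawn in `Br/[CH:2]=[CH:5]/[CH:9]=[CH2:1].Fc1cc(F)cc(C[CH:4]=[O:7])c1>>Fc1cc(F)cc(C[C@@H:4]2[CH2:1][CH:9]=[CH:5][C@@H:2](Br)[O:7]2)c1`. In the ortho pairing, C2-C4 and C1-O7 form, and the bromine-bearing carbon ends up bonded to C4, as in `Fc1cc(F)cc(C[C@H:4]2[C@H:2](Br)[CH:5]=[CH:9][CH2:1][O:7]2)c1`. In each pairing, C1-C9 and C2-C5 drop to single bonds, C5-C9 rises to a double bond, and C4-O7 drops to a single bond. Each pairing then goes by two names, exo and endo, with the same new bonds and products drawn with different configurations: `Fc1cc(F)cc(C[C@@H]2CC=C[C@@H](Br)O2)c1` and `Fc1cc(F)cc(C[C@H]2CC=C[C@@H](Br)O2)c1` for meta, `Fc1cc(F)cc(C[C@@H]2OCC=C[C@H]2Br)c1` and `Fc1cc(F)cc(C[C@@H]2OCC=C[C@@H]2Br)c1` for ortho. At each of the four transition states, the reacting atoms form a ring of six atoms.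

Three things are open. How far has each new bond come at each saddle point? How high is each barrier? Can the barriers separate the four paths?

For the progress of the bonds, the bond orders are of Wiberg's kind, in the IAO basis, at B3LYP-D3(BJ)/def2-SVP. Begin with the pairing drawn in full above. The optimised structure has C1-C4 at 2.00 Å and C2-O7 at 2.07 Å at the transition state of the exo meta path. Here C1-C4 has covered 50% of the way to its product bond order, while C2-O7 has covered 30% of the way to its product bond order.

Now turn to the ortho pairing, in its exo form. The saddle point shows C2-C4 at 2.10 Å and C1-O7 at 1.99 Å at the transition state of the exo ortho path. Here C2-C4 has covered 45% of the way to its product bond order, while C1-O7 has covered 39% of the way to its product bond order. The endo form of this pairing carries the same two new bonds, with C2-C4 at 2.08 Å and C1-O7 at 2.00 Å at the transition state of the endo ortho path. Here C2-C4 has covered 46% of the way to its product bond order, while C1-O7 has covered 38% of the way to its product bond order.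

The endo form of the meta pairing remains, and its saddle point has C1-C4 at 1.92 Å and C2-O7 at 2.16 Å at the transition state of the endo meta path. Here C1-C4 has covered 54% of the way to its product bond order, while C2-O7 has covered 25% of the way to its product bond order.

All four paths start from the same two molecules. For the energies, the level is ωB97M-V/def2-TZVP//B3LYP-D3(BJ)/def2-SVP in the gas phase, the energies are given in electronic energy and a barrier is counted from the separated molecules, unless something else is named. The calculation gives a 23.1 kcal/mol barrier in electronic energy above the separated molecules at ωB97M-V/def2-TZVP//B3LYP-D3(BJ)/def2-SVP in the gas phase on the exo meta path. Next comes a 23.2 kcal/mol barrier in electronic energy above the separated molecules at ωB97M-V/def2-TZVP//B3LYP-D3(BJ)/def2-SVP in the gas phase on the exo ortho path. Beside these stands a 22.5 kcal/mol barrier in electronic energy above the separated molecules at ωB97M-V/def2-TZVP//B3LYP-D3(BJ)/def2-SVP in the gas phase on the endo ortho path. The fourth value is a 22.1 kcal/mol barrier in electronic energy above the separated molecules at ωB97M-V/def2-TZVP//B3LYP-D3(BJ)/def2-SVP in the gas phase on the endo meta path.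

Can a winner be named? For the two endo paths, the barrier in electronic energy above the separated molecules at ωB97M-V/def2-TZVP//B3LYP-D3(BJ)/def2-SVP in the gas phase of the endo ortho path and that of the endo meta path lie 0.4 kcal/mol apart, which counts as about the same. The endo meta path and the endo ortho path lie too close to name a winner. Across the four paths, the series spans a range of 1.1 kcal/mol between the lowest and the highest value of the barrier in electronic energy above the separated molecules at ωB97M-V/def2-TZVP//B3LYP-D3(BJ)/def2-SVP in the gas phase in the series. From the endo meta path to the exo ortho path the barrier in electronic energy above the separated molecules at ωB97M-V/def2-TZVP//B3LYP-D3(BJ)/def2-SVP in the gas phase goes up by 1.1 kcal/mol, from 22.1 kcal/mol to 23.2 kcal/mol. Within the meta pairing, the barrier in electronic energy above the separated molecules at ωB97M-V/def2-TZVP//B3LYP-D3(BJ)/def2-SVP in the gas phase on the exo meta path, 23.1 kcal/mol, and that on the endo meta path, 22.1 kcal/mol, are about the same. Within the ortho pairing, the barrier in electronic energy above the separated molecules at ωB97M-V/def2-TZVP//B3LYP-D3(BJ)/def2-SVP in the gas phase on the endo ortho path, 22.5 kcal/mol, and that on the exo ortho path, 23.2 kcal/mol, are about the same.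

Each path ends in its own ring product. The relaxed products give a reaction energy on the exo meta path of -35.0 kcal/mol in electronic energy between the separate, relaxed molecules of the two sides at ωB97M-V/def2-TZVP//B3LYP-D3(BJ)/def2-SVP in the gas phase. Its exo partner in the ortho pairing comes to a reaction energy on the exo ortho path of -31.8 kcal/mol in electronic energy between the separate, relaxed molecules of the two sides at ωB97M-V/def2-TZVP//B3LYP-D3(BJ)/def2-SVP in the gas phase. The endo paths come to a reaction energy on the endo ortho path of -31.0 kcal/mol in electronic energy between the separate, relaxed molecules of the two sides at ωB97M-V/def2-TZVP//B3LYP-D3(BJ)/def2-SVP in the gas phase and a reaction energy on the endo meta path of -32.5 kcal/mol in electronic energy between the separate, relaxed molecules of the two sides at ωB97M-V/def2-TZVP//B3LYP-D3(BJ)/def2-SVP in the gas phase.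

What sets the transition states apart in their new bonds? At the transition state of the exo meta path, C2-O7 is less advanced than C1-C4. In the same way, at the transition state of the endo meta path, C2-O7 is less advanced than C1-C4. And where does each transition state stand on its path? The transition state of the exo meta path is central, and the transition state of the exo ortho path is central. Of the endo pair, the transition state of the endo ortho path is central, and the transition state of the endo meta path is early.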